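Given `C[B:3](C)[CH2:8][C:9](c1ccc(Cl)cc1)=[O:4]>>C[B:3](C)[O:4][C:9](c1ccc(Cl)cc1)=[CH2:8]`, the forecaster pictured B3 bridged between C8 and O4 at the transition state. It reasoned that C8 and O4 were already linked through C9 and that boron could reach across that short chain.

The step drawn here, read from left to right, is a 1,3-shift of boron from carbon to oxygen in an alpha-boryl ketone.

What do the drawn structures fix? On the left, B3 carries two methyl groups and is bonded to C8, a methylene carbon. C8 is bonded to C9, the carbonyl carbon, and O4 is the carbonyl oxygen. C9 also bears a para-chlorophenyl ring, which is drawn alike on both sides. On the right, B3 still carries its two methyl groups but is bonded to O4, and C8 has become a methylene end. The B3-O4 bond forms and the B3-C8 bond breaks. C8-C9 rises to a double bond, and C9-O4 drops to a single bond.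

What should happen when boron meets the oxygen? The forecaster reasoned that the empty orbital on boron would find a good Lewis base in the carbonyl oxygen. It expected the contact between B3 and O4 to be attractive and to need little reorganisation. The forecaster judged that the para-chlorophenyl group would lower the barrier slightly.

What should the look of the transition state be? A boron-oxygen bond was expected to be far stronger than a boron-carbon bond, so the step should run strongly downhill. The forecaster concluded that such a step should have an early transition state. The B3-C8 bond should then be only moderately stretched, and the B3-O4 bond should still be quite long. The forecaster guessed one value for the barrier and one distance for each of these two bonds.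

Now the optimised structures, beginning with the bond that breaks. In the calculation the carbon end starts with a B3-C8 distance of 1.60 Å at the reactant end of the path, and the saddle point has a B3-C8 distance of 1.90 Å at the transition state. The forecast of 1.95 Å for B3-C8 came out 0.05 Å too long, which counts as a hit.

What of the bond that forms? The finished bond in the computed product comes to a B3-O4 distance of 1.37 Å at the product end of the path, and the saddle point has a B3-O4 distance of 1.56 Å at the transition state. The forecast of 1.75 Å for B3-O4 came out 0.19 Å too long.

How high is the climb, and where does the path end? Energies are given in electronic energy at ωB97M-V/def2-TZVP//B3LYP-D3(BJ)/def2-SVP in the gas phase, unless something else is named, and a barrier is counted from the minimum at the reactant end of the path. The path ends with a reaction energy of -17.1 kcal/mol in electronic energy between the minima at the two ends of the path at ωB97M-V/def2-TZVP//B3LYP-D3(BJ)/def2-SVP in the gas phase.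

Two other surroundings come next, each tried on the same step. Going from the gas phase to the SMD (solvation model based on density) continuum model of acetonitrile at B3LYP-D3(BJ)/def2-SVP, in electronic energy, raises the barrier, counted from the reactant at its lowest located minimum, by 1.3 kcal/mol. Going from the gas phase to the SMD (solvation model based on density) continuum model of toluene at B3LYP-D3(BJ)/def2-SVP, in electronic energy, moves the barrier, counted from the reactant at its lowest located minimum, by 0.7 kcal/mol, which counts as about the same.

And the height itself? On the geometries optimised at B3LYP-D3(BJ)/def2-SVP, the saddle point's and those of the minima on both sides, the barrier in electronic energy above the minimum at the reactant end of the path in the gas phase comes to 8.0 kcal/mol at B3LYP-D3(BJ)/def2-SVP, 8.9 kcal/mol at B3LYP-D3(BJ)/def2-TZVP, 5.5 kcal/mol at PBE0-D3(BJ)/def2-SVP, 10.4 kcal/mol at ωB97X-D/6-311+G(d,p) and 6.9 kcal/mol at ωB97M-V/def2-TZVP. The blind forecast of 14.0 kcal/mol for the barrier in electronic energy above the minimum at the reactant end of the path at ωB97M-V/def2-TZVP//B3LYP-D3(BJ)/def2-SVP in the gas phase came out 7.1 kcal/mol too high.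

The last question is the look of the saddle point, and for that the charges are IAO charges and the bond orders are of Wiberg's kind, in the IAO basis, at B3LYP-D3(BJ)/def2-SVP. The two bonds on boron come to B3-O4 with a bond order of 0.72 at the transition state and B3-C8 with a bond order of 0.54. The two bonds through C9 come to C8-C9 with a bond order of 1.31 and C9-O4 with a bond order of 1.30.

The atoms can be read in the same way, each beside its own starting value. Boron has a charge of 0.37 e on B3 at the reactant end of the path and then a charge of 0.33 e on B3 at the transition state. The oxygen has a charge of -0.41 e on O4 at the reactant end of the path and then a charge of -0.37 e on O4 at the transition state. The methylene carbon has a charge of -0.43 e on C8 at the reactant end of the path and then a charge of -0.43 e on C8 at the transition state.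

How far has each bond come? B3-O4 has made 59% of its change in bond order, and B3-C8 has made 44% of its change in bond order. B3-O4 is further along than B3-C8 at the transition state. On average the two forming and breaking bonds stand at 51% of their change in bond order at the transition state, and along the path the bonds change in one stage. The blind forecast that the transition state would be early does not hold: this is a central transition state.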